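Start with the groups on the reactant, `CC[C:2](=[O:1])/[C:9](F)=[C:5](/C)[O:8][Si:3](C)(C)C`. A trimethylsilyl group stands on O8, and O8 is bonded to C5, which also carries a methyl group. C5 is double-bonded to C9, and C9 carries a fluorine. C9 is single-bonded to C2, a ketone carbon with an ethyl group and a double bond to O1. None of C2, C9 or C5 carries a hydrogen. Read along the chain, O1, C2, C9, C5 and O8 are five atoms in a row with an oxygen at each end, and silicon stands on the O8 end. The whole step as drawn is `CC[C:2](=[O:1])/[C:9](F)=[C:5](/C)[O:8][Si:3](C)(C)C>>CC/[C:2]([O:1][Si:3](C)(C)C)=[C:9](\F)[C:5](C)=[O:8]`. The step drawn here, read from left to right, is a 1,5-shift of a silyl group between the two oxygens of a silyl enol ether of a 1,3-dicarbonyl compound.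

Neither molecule has a ring as drawn, and the two are isomers. Silicon changes oxygen: O1-Si3 forms and O8-Si3 breaks. Si3 has four bonds on both sides of the arrow, three to its methyl groups and one to an oxygen. No carbon-carbon bond forms or breaks. Along the chain, the double bonds change places. C2-C9 rises to a double bond and C9-C5 drops to a single bond. C5-O8 rises to a double bond and O1-C2 drops to a single bond. In the product, `CC/[C:2]([O:1][Si:3](C)(C)C)=[C:9](\F)[C:5](C)=[O:8]`, the silyl group stands on O1, next to the ethyl-bearing C2, the ketone now lies at the methyl end, and the fluorine is still on C9.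

Gas phase, electronic energies, barriers from the reactant at its lowest located minimum; the geometries come from B3LYP-D3(BJ)/def2-SVP. From B3LYP/def2-SVP to B3LYP-D3(BJ)/def2-SVP this step's barrier goes from 13.0 kcal/mol to 12.5 kcal/mol: by -0.5 kcal/mol. Eight of ten of the 49 steps of its class computed alike show a move between -0.8 kcal/mol and +0.5 kcal/mol, with a median of -0.3 kcal/mol: this step lies inside that span. A small median move, -0.3 kcal/mol: on a next step of this class computed alike allow for 0.8 kcal/mol around the barrier at B3LYP/def2-SVP with the median added: so near the sum came to the barrier at B3LYP-D3(BJ)/def2-SVP in eight of ten or more of these steps. This step's own sum, 12.7 kcal/mol, misses its barrier at B3LYP-D3(BJ)/def2-SVP by 0.2 kcal/mol: within the allowance.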